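`o1[cH:9][cH:4][cH:5][cH:6]1.COC(=O)[C:1](F)=[CH2:8]>>COC(=O)[C@:1]1(F)[C@H:6]2O[C@H:9]([CH:4]=[CH:5]2)[CH2:8]1`

`o1[cH:9][cH:4][cH:5][cH:6]1.COC(=O)[C:1](Cl)=[CH2:8]>>COC(=O)[C@@:1]1(Cl)[C@@H:6]2O[C@@H:9]([CH:4]=[CH:5]2)[CH2:8]1`

The two reactions drawn here belong to one class: read from left to right, each is a Diels-Alder reaction.

A single atom on C1 separates the two structures: the fluoro member has fluorine there, the chloro member chlorine. Everything else is common to both. The diene is furan, a five-membered ring of one oxygen and four carbons, with C9 and C6 as the carbons bonded to oxygen and C4 and C5 as the two inner carbons. The dienophile is a methyl acrylate carrying the halogen: its carbon-carbon double bond runs between the methylene end C8 and C1, and C1 also bears the methoxycarbonyl group. In both members two bonds form, C9-C8 and C6-C1, and no bond breaks. C8-C1 drops to a single bond, C9-C4 and C5-C6 each drop to a single bond, and C4-C5 rises to a double bond. The changed group sits directly on C1, an atom that gains a new bond, and its own bond to C1 remains in the product. Each product is a bridged bicycle: a six-membered carbon ring of C1, C8, C9, C4, C5 and C6, with the furan oxygen spanning C9 and C6.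

The geometries come from the gas phase for both media; electronic energy and the level B3LYP-D3(BJ)/def2-SVP hold for every barrier here; gaps of 1.0 kcal/mol or less are left uncalled; a barrier means, for both members, the height above the separated molecules. In the gas phase the barrier is 16.9 kcal/mol for the fluoro member and 14.3 kcal/mol for the chloro member, a gap of 2.6 kcal/mol with the chloro member as the lower. The fluoro member comes to a barrier of 16.5 kcal/mol in a conductor-like polarizable continuum model of toluene, the chloro member to one of 13.8 kcal/mol; the gap is 2.7 kcal/mol, and the lower barrier is the chloro member's. The fluoro member's barrier moves by -0.4 kcal/mol from the gas phase to the conductor-like model of toluene, the chloro member's by -0.5 kcal/mol; the chloro member's barrier less the fluoro member's makes a gap of -2.6 kcal/mol before the change and of -2.7 kcal/mol after, a move of 0.1 kcal/mol. Over 3,493 counted pairs, made of 3,736 reactions of this class, the median size of a barrier's move is 0.4 kcal/mol, that of a gap's move 0.2 kcal/mol; 0.5 kcal/mol or less holds for eight of ten gaps; among the 2,041 pairs with a called gap in the gas phase the order is the same in the conductor-like model of toluene for 1,891, the other way round for none and too close to call for 150; this pair is one of those counted. As for a further pair of this class, carry the gap over from the gas phase to the conductor-like model of toluene unchanged and allow 0.5 kcal/mol, which covers eight cases of ten; a barrier by itself moves by 0.4 kcal/mol in the median, at least twice as far as a gap (0.2 kcal/mol); these numbers are on the change of medium alone, not on how true the continuum model is. This pair's gap moves by 0.1 kcal/mol, within the 0.5 kcal/mol that eight of ten keep; the pair's order holds: the chloro member has the lower barrier in the gas phase and in the conductor-like model of toluene.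

How often such an estimate holds was counted on some computed cases of the class; for further cases it may hold less often.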